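Question: how does the exchange `C[C:2](N)=[O:8].C=[CH:9][O:5]C>>C=[CH:9][O:8][C:2](C)(N)[O:5]C` run along its path, where does its transition state lie, and how high is its barrier?

Start with what the drawn structures show. In `C[C:2](N)=[O:8]` the carbon C2 carries a methyl group, an amino group and the doubly bonded oxygen O8. In `C=[CH:9][O:5]C` the carbon C9 is one end of a carbon-carbon double bond and carries the oxygen O5, which in turn bears a methyl group. In the product `C=[CH:9][O:8][C:2](C)(N)[O:5]C` the atom C2 has four single bonds, to the methyl group, to the amino group, to O8 and to O5. Two bonds form and one breaks. O5-C2 forms. C9-O8 forms. C9-O5 breaks. C2-O8 drops to a single bond. The reacting atoms C2, O8, C9 and O5 make up a ring of four atoms at the transition state.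

What would one expect from these structures alone? The forecaster reasoned that an exchange in so small a ring between two neutral closed-shell molecules should be costly. It reasoned that the amino group should weaken C2 as an electrophile, and that the methoxy oxygen should likewise deactivate C9 toward a nucleophile. The forecaster judged that the product should gain no stability over the amide, so the transition state was expected on the product side. On the sequence, the forecaster pictured O5 starting to bind to C2 while the carbonyl bond loosens. Only then, it thought, would C9-O5 stretch and give way as O8 moves onto C9. The path would therefore pass one transition state in two distinguishable stages.

Now the path itself. Two conventions are needed: barriers are counted from the complex of the two partners; unless something else is named they are given in electronic energy, in the gas phase, at B3LYP-D3(BJ)/def2-SVP; the bond orders are of Wiberg's kind, in the IAO basis and the charges are IAO charges.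

At the reactant end, the things to look at are the two contacts that are to become bonds and the ether bond at C9: 3% into the stretch of the path in which the bonds change, the electronic energy at B3LYP-D3(BJ)/def2-SVP in the gas phase stands at 26.7 kcal/mol above the complex of the two partners; O5-C2 is 2.23 Å long (bond order 0.05), C9-O8 is 2.14 Å long (0.07), C9-O5 is 1.39 Å long (1.01).

Next comes the top of the path. The climb comes out as a barrier of 70.0 kcal/mol in electronic energy above the complex of the two partners at B3LYP-D3(BJ)/def2-SVP in the gas phase. Beside it stands a barrier of 71.3 kcal/mol in electronic energy above the complex of the two partners at ωB97M-V/def2-TZVP//B3LYP-D3(BJ)/def2-SVP in the gas phase. On the height, the blind forecast of 44.0 kcal/mol for the barrier in electronic energy above the complex of the two partners at B3LYP-D3(BJ)/def2-SVP in the gas phase was 26.0 kcal/mol too low.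

Where on the path does this top sit? The transition state lies at 46% of the stretch of the path in which the bonds change. The blind forecast that the transition state would be late does not hold: judged by how far the bond changes have come, the transition state is central.

How do the bonds in the ring compare there? In the optimised saddle point, at the transition state, O5-C2 is less advanced than C9-O8. As to the sequence, the blind forecast that O5-C2 would change before C9-O5 along the path stays open: the calculation does not settle it. Regarding the form of the path, the forecast that the path would run in two stages does not hold: the path has a single stage.

Last, the product end, where the same three distances are to be read again: 98% into the stretch of the path in which the bonds change, the electronic energy at B3LYP-D3(BJ)/def2-SVP in the gas phase stands at 27.3 kcal/mol above the complex of the two partners; O5-C2 is 1.47 Å long (bond order 0.86), C9-O8 is 1.39 Å long (0.99), C9-O5 is 2.25 Å long (0.05).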